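Look first at what sits on the reacting atoms. The first molecule, `CC(=O)[N-:9][N+:2](C)=[CH2:6]`, carries a formal positive charge on N2 and a formal negative charge on N9. N2 bears a methyl group and is doubly bonded to the methylene carbon C6, while N9 bears an acetyl group. The second molecule, `CC(=O)N[CH:5]=[CH2:7]`, is an alkene whose carbon C5 carries an acetamido group and whose other end, C7, is a plain methylene. What has to happen? C6-C7 forms and N9-C5 forms, C6-N2 drops to a single bond and C7-C5 drops to a single bond. The result is `CC(=O)N[C@H:5]1[N:9](C(C)=O)[N:2](C)[CH2:6][CH2:7]1`, a saturated ring of five atoms, and the transition state has the endo shape.

How high would you put the climb with no computer at hand? The forecaster reasoned that the acetyl group on N9 spreads out the negative charge and should make the first molecule somewhat harder to engage. It also expected the unsubstituted methylene at C6 to leave the approach open, and it judged the electronic match with the alkene to be good. For the reaction energy, the forecaster argued that two pi bonds are traded for two sigma bonds and that the separated charges are quenched, so a large release of energy should result. It thought that the lost delocalisation would keep that release away from the extreme.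

Now you need a convention: barriers are counted from the separated molecules; unless something else is named they are given in electronic energy, in the gas phase, at ωB97M-V/def2-TZVP//B3LYP-D3(BJ)/def2-SVP. For this saddle point the calculation finds a barrier in electronic energy above the separated molecules at ωB97M-V/def2-TZVP//B3LYP-D3(BJ)/def2-SVP in the gas phase that comes to 12.6 kcal/mol. On the climb, the blind forecast of 13.0 kcal/mol for the barrier in electronic energy above the separated molecules at ωB97M-V/def2-TZVP//B3LYP-D3(BJ)/def2-SVP in the gas phase lies 0.4 kcal/mol over the calculated value and counts as a hit. The other side of the step shows a reaction energy of -50.6 kcal/mol in electronic energy between the separate, relaxed molecules of the two sides at ωB97M-V/def2-TZVP//B3LYP-D3(BJ)/def2-SVP in the gas phase. The blind forecast of -40.0 kcal/mol for the reaction energy in electronic energy between the separate, relaxed molecules of the two sides at ωB97M-V/def2-TZVP//B3LYP-D3(BJ)/def2-SVP in the gas phase lies 10.6 kcal/mol over the calculated value.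

From where else can you count? The two molecules form a complex ahead of the saddle point, and from that starting point you obtain a barrier in electronic energy above the complex of the two partners at ωB97M-V/def2-TZVP//B3LYP-D3(BJ)/def2-SVP in the gas phase that comes to 10.7 kcal/mol.

What do other levels say about the very same geometries? Set side by side, with the saddle point and the minima on both sides kept as optimised at B3LYP-D3(BJ)/def2-SVP, the barrier in electronic energy above the separated molecules in the gas phase comes to 5.3 kcal/mol at B3LYP-D3(BJ)/def2-SVP, 16.6 kcal/mol at B3LYP/6-31G(d), 5.2 kcal/mol at B3LYP-D3(BJ)/6-31G(d), 11.6 kcal/mol at M06-2X/6-311+G(d,p) and 12.6 kcal/mol at ωB97M-V/def2-TZVP. Against the geometry's own level, in electronic energy in the gas phase, the change from B3LYP-D3(BJ)/def2-SVP to B3LYP/6-31G(d)//B3LYP-D3(BJ)/def2-SVP raises the barrier, counted from the separated molecules, by 11.3 kcal/mol. Likewise, in electronic energy in the gas phase, the change from B3LYP-D3(BJ)/def2-SVP to M06-2X/6-311+G(d,p)//B3LYP-D3(BJ)/def2-SVP raises the barrier, counted from the separated molecules, by 6.3 kcal/mol. For the remaining one, in electronic energy in the gas phase, the change from B3LYP-D3(BJ)/def2-SVP to B3LYP-D3(BJ)/6-31G(d)//B3LYP-D3(BJ)/def2-SVP moves the barrier, counted from the separated molecules, by 0.1 kcal/mol, which counts as about the same.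

And the medium? Take acetonitrile to begin with: going from the gas phase to the SMD (solvation model based on density) continuum model of acetonitrile at B3LYP-D3(BJ)/def2-SVP, in electronic energy, raises the barrier, counted from the separated molecules, by 5.0 kcal/mol. For toluene, going from the gas phase to the SMD (solvation model based on density) continuum model of toluene at B3LYP-D3(BJ)/def2-SVP, in electronic energy, raises the barrier, counted from the separated molecules, by 2.6 kcal/mol.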